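I start with what is drawn. The reactant is `[H]/N=[C:1](/CC(=O)C=C)[N+:9]#[C-:6]`. C1 is an imine carbon. It carries a double bond to a nitrogen that bears one hydrogen. It carries a methylene group that runs on to a ketone and a vinyl end. And it carries the isocyano group, attached through N9, with C6 at the outer end. N9 is drawn with a positive formal charge, C6 with a negative one.

The product is `[H]/N=[C:1](\[C:6]#[N:9])CC(=O)C=C`. The same two atoms are there, turned round. Now C6 is attached to C1 and N9 is the outer atom, and the formal charges are gone. The imine, the methylene group, the ketone and the vinyl end are drawn as they were.

I write down the bond changes. C1-N9 breaks. C1-C6 forms. Nothing else in the drawn skeleton is touched. The labelled reaction is `[H]/N=[C:1](/CC(=O)C=C)[N+:9]#[C-:6]>>[H]/N=[C:1](/CC(=O)C=C)[C:6]#[N:9]`.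

What does the saddle point look like? C1, C6 and N9 are the reacting atoms, and at the saddle point they form a ring of three atoms. The two-atom unit swings about C1 from one end to the other.

Now I need energies, and I fix the convention: unless something else is named, an energy here is an electronic energy at B3LYP-D3(BJ)/def2-SVP in the gas phase, and a barrier is counted from the minimum at the reactant end of the path. The saddle point and the minima on both sides were optimised at that level. Every other level is a single point on those geometries.

My questions are these. How much does the barrier move when I go from the geometry's own level to each of the three others? Which way does each shift go? And how high is the barrier at each level?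

I take the shifts in order of the names. I begin with the neighbour of the geometry's own level: in electronic energy in the gas phase, the change from B3LYP-D3(BJ)/def2-SVP to B3LYP/def2-SVP//B3LYP-D3(BJ)/def2-SVP moves the barrier, counted from the minimum at the reactant end of the path, by 0.3 kcal/mol, which counts as about the same. Next level: in electronic energy in the gas phase, the change from B3LYP-D3(BJ)/def2-SVP to M06-2X/def2-TZVP//B3LYP-D3(BJ)/def2-SVP lowers the barrier, counted from the minimum at the reactant end of the path, by 4.5 kcal/mol. Then the remaining one: in electronic energy in the gas phase, the change from B3LYP-D3(BJ)/def2-SVP to ωB97M-V/def2-TZVP//B3LYP-D3(BJ)/def2-SVP lowers the barrier, counted from the minimum at the reactant end of the path, by 5.2 kcal/mol.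

Now the barriers themselves, in the same order. The calculation gives the following heights: with the saddle point and the minima on both sides kept as optimised at B3LYP-D3(BJ)/def2-SVP, the barrier in electronic energy above the minimum at the reactant end of the path in the gas phase comes to 38.1 kcal/mol at B3LYP-D3(BJ)/def2-SVP, 37.8 kcal/mol at B3LYP/def2-SVP, 33.6 kcal/mol at M06-2X/def2-TZVP and 32.9 kcal/mol at ωB97M-V/def2-TZVP.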